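Which bonds, named by their atom labels, have to be made and broken in `C[C@H:8]1[N:9]=[N:7][CH2:4][CH:2]=[C:3]1C1OCCO1>>C/[CH:8]=[C:3](\C1OCCO1)[CH:2]=[CH2:4].[N:9]#[N:7]`?

The step drawn here, read from left to right, is a retro-Diels-Alder loss of dinitrogen from a 3,6-dihydropyridazine to a diene.

What stands on the left? A single molecule: a six-membered ring closed through C8, N9, N7, C4, C2 and C3, in that order, with a double bond between N9 and N7 and another between C2 and C3.

What stands on the right? Two molecules: dinitrogen, made of N9 and N7, and an open-chain diene whose carbon backbone runs C8, C3, C2, C4.

Which bonds are gone, and which are new? C8-N9 and C4-N7 break, and the two nitrogens leave the carbon chain. C8-C3 rises to a double bond, as does C2-C4. C3-C2 drops to a single bond, and N7-N9 rises to a triple bond. Every pair of atoms bonded on the right is already bonded on the left.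

What sits at the reacting atoms? C8 carries a methyl group and one hydrogen, and it is a stereocentre as drawn in the ring. C3 carries a five-membered dioxolane ring, attached through the carbon between its two oxygens. C2 has one hydrogen. C4 has two and is the methylene end of the diene.

Reaction energies are differences between the separate, relaxed molecules of the two sides; all energies are electronic energies in the gas phase; one set of geometries, optimised at B3LYP-D3(BJ)/def2-SVP, serves both levels.

From M06-2X/def2-TZVP to ωB97M-V/def2-TZVP this step's reaction energy goes from -33.2 kcal/mol to -31.8 kcal/mol: a shift of +1.4 kcal/mol.

Within the class, over 345 counted steps, the shift has a median of +1.1 kcal/mol, eight of ten from +0.6 kcal/mol to +1.8 kcal/mol; among those counted, this step lies inside that span.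

For a further step in this class, the estimate of the reaction energy at ωB97M-V/def2-TZVP is the value at M06-2X/def2-TZVP plus 1.1 kcal/mol, give or take 0.7 kcal/mol (how far that span reaches from its median); that margin is on the change of level alone.

This step by the rule: -33.2 kcal/mol plus 1.1 kcal/mol comes to -32.1 kcal/mol; the value computed at ωB97M-V/def2-TZVP is -31.8 kcal/mol; the difference, 0.3 kcal/mol, is inside the margin.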